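What happens to the barrier of this ring closure when a chlorine replaces the methoxy group on the aldehyde's aryl ring?

Let us begin with the drawing, since everything can be read from it: `F/[CH:7]=[CH:6]/[CH:4]=[CH2:2].COc1ccccc1[CH:8]=[O:9]>>COc1ccccc1[C@H:8]1[CH2:2][CH:4]=[CH:6][C@H:7](F)[O:9]1`. The diene is `[CH2:2]=[CH:4]/[CH:6]=[CH:7]/F`. Fluorine sits on C7 at one end of it, and C2 at the other end is a bare methylene end. The aldehyde in the first case is `COc1ccccc1[CH:8]=[O:9]`, where C8 carries the 2-methoxyphenyl group. In the second case it is `[O:9]=[CH:8]c1ccccc1Cl`, where C8 carries the 2-chlorophenyl group. In both, the methoxy group or the chlorine stands on the ring carbon next to the one bonded to C8. That places the change near a reacting atom and on no reacting atom itself. Two bonds form, C2-C8 and C7-O9. C2-C4, C6-C7 and C8-O9 drop to single bonds, and C4-C6 rises to a double bond. The reacting atoms make a ring of six atoms at the transition state, and the path is exo for both members.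

What could one say from these structures alone? The forecaster reasoned that the barrier would depend mainly on how electrophilic the aldehyde would be. It expected the chlorine to pull electron density from the ring and the carbonyl. The methoxy oxygen should push lone-pair density into the ring and onto the carbonyl carbon. The forecaster concluded that the 2-chlorophenyl aldehyde would have the lower barrier, and it guessed a size for the gap.

Now to the energies: the level is ωB97M-V/def2-TZVP//B3LYP-D3(BJ)/def2-SVP in the gas phase, the energies are given in electronic energy and a barrier is counted from the separated molecules, unless something else is named. The blind forecast that the 2-chlorophenyl member would have the lower barrier holds: the barrier in electronic energy above the separated molecules at ωB97M-V/def2-TZVP//B3LYP-D3(BJ)/def2-SVP in the gas phase for the 2-chlorophenyl member, 21.8 kcal/mol, is lower than that for the 2-methoxyphenyl member, 23.1 kcal/mol. On the size of the gap, the blind forecast of 2.0 kcal/mol for the gap by which the 2-chlorophenyl member would lie below the other, both barriers taken in electronic energy above the separated molecules at ωB97M-V/def2-TZVP//B3LYP-D3(BJ)/def2-SVP in the gas phase, came out 0.7 kcal/mol too large, which counts as a hit. Set side by side, the barrier in electronic energy above the separated molecules at ωB97M-V/def2-TZVP//B3LYP-D3(BJ)/def2-SVP in the gas phase of the 2-methoxyphenyl member lies 1.3 kcal/mol above that of the 2-chlorophenyl member.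

Next, look at each transition state in turn. Charges are IAO charges and bond orders are Wiberg bond orders in the IAO basis, at B3LYP-D3(BJ)/def2-SVP. Start with C2-C8, the new bond at the carbon that carries the aryl group, and then take C7-O9, the other new bond. C2-C8 and C7-O9 are about equally far along at the transition state of the 2-methoxyphenyl member. Now put the two members next to each other: the two members are about the same in the mean share of their change in bond order that the two forming bonds have made, the charge on C2, the charge on C7, the charge on C8, the charge on O9 and the synchronicity, all at the transition state.

The step ends in a six-membered ring that holds O9, `COc1ccccc1[C@H]1CC=C[C@H](F)O1` for the 2-methoxyphenyl member and `F[C@H]1C=CC[C@H](c2ccccc2Cl)O1` for the 2-chlorophenyl member. At that end of the path, the reaction energy in electronic energy between the separate, relaxed molecules of the two sides at ωB97M-V/def2-TZVP//B3LYP-D3(BJ)/def2-SVP in the gas phase for the 2-methoxyphenyl member, -34.2 kcal/mol, is higher than that for the 2-chlorophenyl member, -35.4 kcal/mol.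

One last look at the barriers: the barrier in electronic energy above the separated molecules at B3LYP-D3(BJ)/def2-SVP in the gas phase for the 2-methoxyphenyl member, 18.2 kcal/mol, is higher than that for the 2-chlorophenyl member, 16.6 kcal/mol.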